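`[Cl:8][C:2][Cl:3].CCCC(C)(C)[C:7]#[CH:5]`

The drawing holds a terminal triple bond, C5-C7. C5 carries a hydrogen, and C7 carries a quaternary carbon with two methyl groups and a third group, the one that varies. For the propyl member the reaction as drawn is `[Cl:8][C:2][Cl:3].CCCC(C)(C)[C:7]#[CH:5]>>CCCC(C)(C)[C:7]1=[CH:5][C@@:2]1([Cl:8])[Cl:3]`. The carbene carbon C2, with its two chlorine atoms, adds to both ends of the triple bond: C2-C5 forms and C2-C7 forms. The product `CCCC(C)(C)[C:7]1=[CH:5][C:2]1([Cl:8])[Cl:3]` holds a three-membered ring, and C5-C7 is drawn double there.

What is changed? The propyl chain of `[CH:5]#[C:7]C(C)(C)CCC` gives way to a trifluoromethyl group in `[CH:5]#[C:7]C(C)(C)C(F)(F)F`. The varied group hangs on the quaternary carbon, and that carbon stands next to C7. The reacting atoms C2, C5 and C7 bear it on none of their own bonds.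

What should this do to the barrier? From the structures one would expect the carbene to act as an electrophile, its empty orbital attacking the filled pi system. The forecaster reasoned that a propyl group would leave the triple bond an ordinary donor, while a trifluoromethyl group would pull density from C7 through the sigma framework. That should make the pi system a poorer donor toward the carbene, and the trifluoromethyl member should have the higher barrier. The forecaster expected the saturated carbon in between to damp the effect, and it guessed a figure for the gap with the propyl member lower.

Barriers are counted from the separated molecules; unless something else is named they are given in electronic energy, in the gas phase, at ωB97M-V/def2-TZVP//B3LYP-D3(BJ)/def2-SVP. On the order of the two members, the blind forecast that the propyl member would have the lower barrier holds: the barrier in electronic energy above the separated molecules at ωB97M-V/def2-TZVP//B3LYP-D3(BJ)/def2-SVP in the gas phase for the trifluoromethyl member, 3.1 kcal/mol, is higher than that for the propyl member, 1.6 kcal/mol. The blind forecast of 1.5 kcal/mol for the gap by which the propyl member would lie below the other, both barriers taken in electronic energy above the separated molecules at ωB97M-V/def2-TZVP//B3LYP-D3(BJ)/def2-SVP in the gas phase, came out exactly right, which counts as a hit. In the calculation, the barrier in electronic energy above the separated molecules at ωB97M-V/def2-TZVP//B3LYP-D3(BJ)/def2-SVP in the gas phase of the propyl member lies 1.5 kcal/mol below that of the trifluoromethyl member.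

How far have the forming bonds come at the saddle point? The bond orders are of Wiberg's kind, in the IAO basis, at B3LYP-D3(BJ)/def2-SVP. The varied group stands next to C7. The bond to ask about next is C2-C7, then C2-C5. C2-C7 and C2-C5 are about equally far along at the transition state of the propyl member. Across the pair, the two members are about the same in the mean share of their change in bond order that the two forming bonds have made, the share of its change in bond order that C2-C5 has made, the share of its change in bond order that C2-C7 has made and the synchronicity, all at the transition state. Along the path, the transition state is early in both members.

Where does the step end? Once the ring has closed, the reaction energy in electronic energy between the separate, relaxed molecules of the two sides at ωB97M-V/def2-TZVP//B3LYP-D3(BJ)/def2-SVP in the gas phase for the trifluoromethyl member, -68.4 kcal/mol, and that for the propyl member, -69.2 kcal/mol, are about the same. Back at the barriers, the barrier in electronic energy above the separated molecules at B3LYP-D3(BJ)/def2-SVP in the gas phase for the propyl member, -3.5 kcal/mol, is lower than that for the trifluoromethyl member, -1.9 kcal/mol.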